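`CO[C@H:7]1[CH2:3][CH:1]=[N:4]1`

We have one bond to break in this step, C3-C7, and no new bond to make, as the board shows: `CO[C@H:7]1[CH2:3][CH:1]=[N:4]1>>CO/[CH:7]=[N:4]\[CH:1]=[CH2:3]`. Let us read the drawing slowly. The reactant is a four-membered ring with a methoxy group on it. The methoxy group stands on C7, which also carries one hydrogen and is a stereocentre as drawn. C3 is the methylene carbon of the ring, lying between C7 and C1, and N4 closes the ring between C1 and C7.

Three further bonds change their order, and the drawings show each of them. N4-C7 rises to a double bond. C1-N4 drops to a single bond. C3-C1 rises to a double bond. Reading along the open chain on the right, we have C7 joined to N4, N4 joined to C1, and C3 as a methylene end on C1. C7 keeps its methoxy group and its hydrogen.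

The step drawn here, read from left to right, is a four-electron ring opening of a 1-azetine.

What is open for us? Where along the path does the transition state lie? How high is it? Does the path pause anywhere on its way across? And how does the energy of the open chain compare with that of the ring?

We need our conventions on the board. Unless something else is named, an energy here is an electronic energy at B3LYP-D3(BJ)/def2-SVP in the gas phase, and a barrier is counted from the minimum at the reactant end of the path. The bond orders are of Wiberg's kind, in the IAO basis.

The bond to keep our eyes on is the ring bond that has to break, and we start on the reactant side of the top: at 26% of the stretch of the path in which the bonds change the electronic energy at B3LYP-D3(BJ)/def2-SVP in the gas phase is 25.7 kcal/mol above the minimum at the reactant end of the path, with C3-C7 at 1.98 Å (bond order 0.76).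

Now we move to the saddle point itself. The transition state comes at 50% of the stretch of the path in which the bonds change, and judged by how far the bond changes have come, the transition state is central. How far has the breaking bond come by then? C3-C7 reaches half of its change at 50% of the stretch of the path in which the bonds change.

Next, the height of that saddle point. The calculation gives the climb as a barrier of 33.1 kcal/mol in electronic energy above the minimum at the reactant end of the path at B3LYP-D3(BJ)/def2-SVP in the gas phase. Right beside it on the board goes a barrier of 37.2 kcal/mol in electronic energy above the minimum at the reactant end of the path at ωB97M-V/def2-TZVP//B3LYP-D3(BJ)/def2-SVP in the gas phase.

Does anything interrupt the way across? The path runs in one stage.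

We turn to the product side of the saddle point and look again at the same ring bond, the one whose two carbons are moving apart: at 94% of the stretch of the path in which the bonds change the electronic energy at B3LYP-D3(BJ)/def2-SVP in the gas phase is 12.0 kcal/mol above the minimum at the reactant end of the path, with C3-C7 at 2.50 Å (bond order 0.10).

The point at 94% of that stretch is not the path's end: its energy stands 26.1 kcal/mol above the minimum at the product end of the path. The step comes out with a -14.1 kcal/mol reaction energy in electronic energy between the minima at the two ends of the path at B3LYP-D3(BJ)/def2-SVP in the gas phase.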